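`COC(=O)[N:5]=[N+:9]=[N-:2].COC[CH:3]=[CH2:8]>>COC[C@@H:3]1[N:5](C(=O)OC)[N:9]=[N:2][CH2:8]1`

`COC(=O)[N:5]=[N+:9]=[N-:2].CNC(=O)[CH:3]=[CH2:8]>>CNC(=O)[C@@H:3]1[N:5](C(=O)OC)[N:9]=[N:2][CH2:8]1`

Each of the two reactions drawn here, read from left to right, is a 1,3-dipolar cycloaddition of an azide to an alkene.

The azide is the same in the methoxymethyl member and the methylcarbamoyl member: a chain of three nitrogens, N5, N9 and N2, with a methyl ester group on N5, its carbonyl carbon bonded straight to that nitrogen. N9 carries the formal plus charge and N2 the formal minus charge. The partner in each case is a terminal alkene with its double bond between C3 and C8; C8 is the methylene end, and C3 carries one hydrogen and one substituent. The bond changes are the same in both members. N5-C3 forms and N2-C8 forms. C3-C8 drops to a single bond, and N5-N9 drops to a single bond. No bond breaks. The one change between the members is the group on C3, an atom that gains a bond to N5. In the methoxymethyl member it is a methylene carrying a methoxy oxygen, with that ether oxygen one carbon away from C3. In the methylcarbamoyl member it is an amide, its carbonyl carbon bonded directly to C3 and its nitrogen carrying a methyl. Each product is a five-membered ring of C3, N5, N9, N2 and C8, with a double bond between N9 and N2 and the methyl ester group still on N5.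

The two barriers have the same kind of zero: the separated molecules; a gap is called only where it is larger than 1.0 kcal/mol; one set of geometries, from the gas phase, serves both media; every barrier below is an electronic energy at B3LYP-D3(BJ)/def2-SVP.

For the methoxymethyl member the barrier in the gas phase is 10.6 kcal/mol, for the methylcarbamoyl member it is 9.0 kcal/mol; the methylcarbamoyl member's is the lower by 1.6 kcal/mol.

The methoxymethyl member's barrier stands at 11.6 kcal/mol and the methylcarbamoyl member's at 11.2 kcal/mol in a conductor-like polarizable continuum model of toluene; with 0.4 kcal/mol between the two, the barriers are too close to call.

From the gas phase to the conductor-like model of toluene the methoxymethyl member's barrier moves by +1.0 kcal/mol and the methylcarbamoyl member's by +2.2 kcal/mol: the gap (the methylcarbamoyl member's barrier less the methoxymethyl member's) goes from -1.6 kcal/mol to -0.4 kcal/mol and so moves by 1.2 kcal/mol.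

Over 490 counted pairs, made of 505 reactions of this class, the sizes of the moves have these medians: 0.8 kcal/mol for a barrier, 0.3 kcal/mol for a gap; for eight of ten gaps the move is 0.6 kcal/mol or less; the order that is called in the gas phase, in 278 pairs, stands in the conductor-like model of toluene in 253, is turned round in none and is too close to call in 25; the count takes in this pair too.

With a further pair of the class in view, carry the gap over from the gas phase to the conductor-like model of toluene unchanged and allow 0.6 kcal/mol, which covers eight cases of ten; a single barrier is another matter: its median move, 0.8 kcal/mol, is at least twice the gap's, 0.3 kcal/mol; none of these numbers says how accurate the continuum model is.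

For this pair the gap's move is 1.2 kcal/mol: beyond the 0.6 kcal/mol that covers eight cases of ten; the methylcarbamoyl member has the lower barrier in the gas phase; in the conductor-like model of toluene the two are too close to call.

How often such an estimate holds was counted on some computed cases of the class; for further cases it may hold less often.

Outside that comparison, on the same geometries, the more reliable ωB97M-V/def2-TZVP gives gas-phase barriers of 18.1 kcal/mol for the methoxymethyl member and 17.4 kcal/mol for the methylcarbamoyl member.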